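In `FC(F)[C:3]#[CH:4].C[S:8][OH:1]>>C[S@:8](/[CH:4]=[CH:3]/C(F)F)=[O:1]`, O1-H1 breaks, its hydrogen H1 passes to C3 as C3-H1 forms, and C4-S8 forms between the terminal carbon of the alkyne and the sulfur atom. One reactant is a terminal alkyne: C3 and C4 are joined by a triple bond, C4 carries one hydrogen, and C3 carries a difluoromethyl group, whose carbon holds two fluorine atoms and one hydrogen. The other reactant is methanesulfenic acid: S8 carries a methyl group and O1, and O1 carries H1. The product is a vinyl sulfoxide in which C3 and C4 are joined by a double bond: C3 now bears the former H1, C4 now bears S8, and O1, doubly bonded to S8, has lost its hydrogen. The new double bond is drawn with S8 and the difluoromethyl group on opposite sides, and S8 is drawn as a stereocentre.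

This reaction's class has a card (the numbers of one class's reactions, counted together), which rests on 43 reactions of our own computing; each is, as drawn, a syn addition of a sulfenic acid to an alkyne over five centres, giving the vinyl sulfoxide; they all pair a terminal alkyne with methanesulfenic acid or another sulfenic acid; the card takes, of each reaction, the path that forms the new stereogenic double bond in the (E) form. Among the card's reactions the group on the triple bond and the group on the sulfur of a sulfenic acid change; that is all in which they differ as drawn. Measured from the separated molecules, every barrier here is an electronic energy at ωB97M-V/def2-TZVP//B3LYP-D3(BJ)/def2-SVP in the gas phase. Eight of ten barriers of the card lie between 9.9 kcal/mol and 17.8 kcal/mol; the median is 14.5 kcal/mol. Tried on its own members, each left out in turn, the median of the others misses the calculated barrier by 2.6 kcal/mol on the mean; 42% of these estimates lie within two kcal/mol. Left out in its turn, this reaction is given 14.6 kcal/mol. This reaction's barrier from the calculation itself is 9.7 kcal/mol. Among the card's barriers this one lies under the lower end of the span that holds eight of ten. At 4.9 kcal/mol too high, the estimate's miss is larger than the card's mean error of 2.6 kcal/mol. At the saddle point, in eight of ten of the card's reactions C3-H1 measures between 1.41 Å and 1.57 Å; the card's estimate is 1.49 Å, the calculated length 1.58 Å; in eight of ten of the card's reactions C4-S8 measures between 2.28 Å and 2.38 Å; the card's estimate is 2.33 Å, the calculated length 2.32 Å; in eight of ten of the card's reactions O1-H1 measures between 1.09 Å and 1.19 Å; the card's estimate is 1.14 Å, the calculated length 1.09 Å.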